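The forecaster saw the drawn structures, the bond that changes, the level, the medium and what was asked. It saw no number of the calculation. The step is `COc1ccc(-c2cc(C)[c:6]([N:7]=[N+:5]=[N-:3])[n:1]c2)cc1>>COc1ccc(-c2cc(C)[c:6]3[n:1](c2)[n:3][n:5][n:7]3)cc1`. The step drawn here, read from left to right, is an azide-tetrazole ring closure.

Start with the left side. The pyridine ring has six members. Its ring nitrogen is N1, and C6 stands right beside it. C6 carries the azide chain of N7, N5 and N3, with N3 at the free end. A methyl group sits on the ring carbon next to C6, on the side away from N1. A methoxyphenyl group sits on the ring carbon para to C6 and meta to N1.

Now the right side. A five-membered ring of four nitrogens and one carbon is fused to the six-membered ring. The azide chain has become part of that new ring, and the methyl and methoxyphenyl groups stay on their carbons. The new bond is N1-N3, and no bond is drawn as broken. Both sides hold the same atoms, so the step is a rearrangement within one molecule. The drawing alone gives neither the height of the climb nor the look of the saddle point.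

The forecaster reasoned that the lone pair on N1 would attack N3 as the azide folds back onto the ring. It reasoned that the ring would hold the two nitrogens side by side. The forecaster argued that the cost would lie in bending the azide and, mistakenly, in pyramidalizing N7, which is bonded only to C6 and N5 and so cannot become pyramidal. The forecaster thought that the methyl group would destabilise the open azide and ease the closure a little. It reasoned that the methoxyphenyl group would make N1 a somewhat better nucleophile and lower the barrier slightly. The forecaster concluded that the barrier should come a little below that of an unsubstituted azidopyridine. The forecaster pictured a central transition state with the azide already bent. It guessed a value for N1-N3 to go with that picture.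

Now for the calculation, and the energies come first. The setting, unless another is named: electronic energy, M06-2X/def2-TZVP//B3LYP-D3(BJ)/def2-SVP, the gas phase, with a barrier measured from the reactant at its lowest located minimum. How do the two ends of the step compare? They are linked by a -3.4 kcal/mol reaction energy between the reactant and the product, each at its lowest located minimum, in electronic energy at M06-2X/def2-TZVP//B3LYP-D3(BJ)/def2-SVP in the gas phase. The path runs in one stage.

How high is the saddle point? Two surrounding media enter here, each through two continuum models. Going from the gas phase to a conductor-like polarizable continuum model of acetonitrile at B3LYP-D3(BJ)/def2-SVP, in electronic energy, lowers the barrier, counted from the reactant at its lowest located minimum, by 1.1 kcal/mol. Going from the gas phase to the SMD (solvation model based on density) continuum model of acetonitrile at B3LYP-D3(BJ)/def2-SVP, in electronic energy, lowers the barrier, counted from the reactant at its lowest located minimum, by 1.8 kcal/mol. Going from the gas phase to a conductor-like polarizable continuum model of toluene at B3LYP-D3(BJ)/def2-SVP, in electronic energy, moves the barrier, counted from the reactant at its lowest located minimum, by 0.5 kcal/mol: the two values count as about the same. Going from the gas phase to the SMD (solvation model based on density) continuum model of toluene at B3LYP-D3(BJ)/def2-SVP, in electronic energy, lowers the barrier, counted from the reactant at its lowest located minimum, by 1.2 kcal/mol. Next comes the choice of method: with the saddle point and the minima on both sides kept as optimised at B3LYP-D3(BJ)/def2-SVP, the barrier in electronic energy above the reactant at its lowest located minimum in the gas phase comes to 19.8 kcal/mol at B3LYP-D3(BJ)/def2-SVP, 17.8 kcal/mol at B3LYP/6-31G(d), 19.5 kcal/mol at ωB97M-V/def2-TZVP, 20.4 kcal/mol at ωB97X-D/6-311+G(d,p) and 23.0 kcal/mol at M06-2X/def2-TZVP. The blind forecast of 19.5 kcal/mol for the barrier in electronic energy above the reactant at its lowest located minimum at M06-2X/def2-TZVP//B3LYP-D3(BJ)/def2-SVP in the gas phase was 3.5 kcal/mol too low.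

The geometry of the saddle point is the next question, and the new bond is the place to look. The closed ring has N1-N3 measuring 1.35 Å at the product end of the path. The optimised saddle point has N1-N3 measuring 2.00 Å at the transition state. The forecast of 2.02 Å for N1-N3 was 0.02 Å too long, which counts as a hit.

What do the bonds look like at that point? By bond order is meant the Wiberg bond order in the IAO basis, by charge the IAO charge, at B3LYP-D3(BJ)/def2-SVP. Three bonds are worth reading here: N1-N3, C6-N7 and N5-N3. The saddle point carries a bond order of 0.44 for N1-N3 at the transition state, beside a bond order of 1.17 for C6-N7 and a bond order of 2.09 for N5-N3. The two nitrogens that meet can be read by their charges as well. N1 carries -0.31 e on N1 at the reactant end of the path and -0.18 e on N1 at the transition state. N3 carries -0.14 e on N3 at the reactant end of the path and -0.08 e on N3 at the transition state. N1-N3 stands at 36% of its change in bond order. The blind forecast that the transition state would be central does not hold: the saddle point is early.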